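The question is how high the barrier of the step `CS(=O)(=O)[N:4]=[N+:8]=[N-:3].OC[C:5]#[CH:1]>>CS(=O)(=O)[n:4]1[n:8][n:3][c:5](CO)[cH:1]1` stands, and what that number becomes in each kind of energy.

On the azide, N4 carries the methylsulfonyl group, N8 stands between N4 and N3, and N3 is the open end of the chain. On the alkyne, C5 carries the hydroxymethyl group and C1 carries one hydrogen. The new bonds are N4-C1 and N3-C5.

The step drawn here, read from left to right, is a 1,3-dipolar cycloaddition of an azide to an alkyne.

From these structures one would expect the sulfonyl group to pull electron density from the azide and make it a better acceptor. The forecaster judged that the alkyne should stay weakly activated with only a hydroxymethyl group on it. The forecaster reasoned that both reactants must bend appreciably before the new bonds develop. It expected the barrier to sit a little below that of an unactivated alkyl azide. For the far end of the step, the forecaster reasoned that two new sigma bonds replace two pi bonds. It expected a strongly exothermic step with a triazole as product. The forecaster thought that the sulfonyl group would take a little from that gain by withdrawing from the ring nitrogen.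

To put energies on this step, unless the sentence names something else, read every energy as electronic energy at ωB97M-V/def2-TZVP on geometries from B3LYP-D3(BJ)/def2-SVP in the gas phase and every barrier as measured from the separated molecules. The calculation gives the step a barrier that comes to 18.8 kcal/mol in electronic energy above the separated molecules at ωB97M-V/def2-TZVP//B3LYP-D3(BJ)/def2-SVP in the gas phase. On the electronic barrier, the blind forecast of 21.0 kcal/mol for the barrier in electronic energy above the separated molecules at ωB97M-V/def2-TZVP//B3LYP-D3(BJ)/def2-SVP in the gas phase was 2.2 kcal/mol too high.

Next comes a barrier that comes to 19.8 kcal/mol in electronic energy with zero-point energy above the separated molecules at ωB97M-V/def2-TZVP//B3LYP-D3(BJ)/def2-SVP in the gas phase. Enthalpy brings a barrier that comes to 19.3 kcal/mol in enthalpy above the separated molecules at ωB97M-V/def2-TZVP//B3LYP-D3(BJ)/def2-SVP in the gas phase.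

The free energy of activation is the difference in Gibbs free energy between the saddle point and the separated molecules in their standard state.

The harmonic treatment of the vibrations yields a barrier that comes to 32.1 kcal/mol in free energy (harmonic, 1 atm) above the separated molecules at ωB97M-V/def2-TZVP//B3LYP-D3(BJ)/def2-SVP in the gas phase. Low modes treated after Grimme yield a barrier that comes to 32.7 kcal/mol in free energy (low modes after Grimme, 1 atm) above the separated molecules at ωB97M-V/def2-TZVP//B3LYP-D3(BJ)/def2-SVP in the gas phase. At the other standard state, the harmonic treatment yields a barrier that comes to 30.2 kcal/mol in free energy (harmonic, 1 M) above the separated molecules at ωB97M-V/def2-TZVP//B3LYP-D3(BJ)/def2-SVP in the gas phase. The treatment after Grimme at that standard state yields a barrier that comes to 30.8 kcal/mol in free energy (low modes after Grimme, 1 M) above the separated molecules at ωB97M-V/def2-TZVP//B3LYP-D3(BJ)/def2-SVP in the gas phase. The barrier, counted from the separated molecules, rises by 12.0 kcal/mol when free energy (low modes after Grimme, 1 M) takes the place of electronic energy at B3LYP-D3(BJ)/def2-SVP in the gas phase.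

The path ends with a -61.1 kcal/mol reaction energy in electronic energy between the minima at the two ends of the path at B3LYP-D3(BJ)/def2-SVP in the gas phase. The same two minima show a -63.2 kcal/mol reaction energy in electronic energy between the minima at the two ends of the path at ωB97M-V/def2-TZVP//B3LYP-D3(BJ)/def2-SVP in the gas phase. The separate molecules show a -67.8 kcal/mol reaction energy in electronic energy between the separate, relaxed molecules of the two sides at ωB97M-V/def2-TZVP//B3LYP-D3(BJ)/def2-SVP in the gas phase. The blind forecast of -63.0 kcal/mol for the reaction energy in electronic energy between the separate, relaxed molecules of the two sides at ωB97M-V/def2-TZVP//B3LYP-D3(BJ)/def2-SVP in the gas phase was 4.8 kcal/mol too high.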